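Bonds to make and break, reading `C[N:7]=[N+:1]=[N-:8].C/[CH:6]=[CH:4]/C=O>>C[N:7]1[N:1]=[N:8][C@H:6](C)[C@H:4]1C=O`: N7-C4 and N8-C6 form, and the double bonds N7-N1 and C4-C6 each drop to a single bond. The step drawn here, read from left to right, is a 1,3-dipolar cycloaddition of an azide to an alkene. On the left stands methyl azide, `C[N:7]=[N+:1]=[N-:8]`, a chain of three nitrogens with its methyl group on N7, a formal plus charge on N1 and a formal minus charge on N8. Its partner is crotonaldehyde, `C/[CH:6]=[CH:4]/C=O`, the trans isomer as drawn, with the aldehyde group on C4 and a methyl group on C6. On the right stands a single uncharged molecule, the triazoline `C[C@H:6]1[N:8]=[N:1][N:7](C)[C@@H:4]1C=O`, whose five-membered ring runs through N7, N1, N8, C6 and C4. The new N7-C4 bond joins the methyl-bearing nitrogen to the carbon with the aldehyde group. The new N8-C6 bond joins the terminal nitrogen to the carbon with the methyl group. C4 and C6 are both stereocentres in the product as drawn. Both reaction energies are differences between the separate, relaxed molecules of the two sides, product side less reactant side; the class is one in which two molecules become one; the geometries, the harmonic frequencies and the energies all come from one level, B3LYP-D3(BJ)/def2-SVP in the gas phase; 298.15 K, every species an ideal gas at 1 atm. A correction of +16.9 kcal/mol leads from this step's reaction energy of -24.1 kcal/mol in electronic energy to -7.2 kcal/mol in free energy. +14.2 kcal/mol is the entropy term by itself: two freely moving molecules have become one, which trades translation and rotation for vibration; the remaining +2.7 kcal/mol of the correction comes from zero-point energy and thermal enthalpy. Leaving the class aside and counting all 22,021 computed steps in which two molecules become one, none larger than 28 non-hydrogen atoms, +18.1 kcal/mol is the median correction, and from +16.1 kcal/mol to +19.7 kcal/mol lie four in five; a step of an unknown class can go by this: add 18.1 kcal/mol to its electronic reaction energy, give or take 2.0 kcal/mol. That count is mostly of cycloadditions, though, and a whole class of any kind can lie outside its margin, often at about 15 kcal/mol. Set apart as this class, 636 counted steps show a median correction of +17.5 kcal/mol, with +16.6 kcal/mol to +18.5 kcal/mol for four in five; this step's own correction lies inside that range. Knowing the class sharpens the estimate: add 17.5 kcal/mol to the electronic reaction energy of a further step to reach the one in free energy, margin 1.0 kcal/mol, as far as that range reaches from the median; it is the correction's spread that the margin measures: how accurate the reaction energy is at this level is another matter. On this step the coarser rule gives -6.0 kcal/mol against -7.2 kcal/mol computed: 1.2 kcal/mol apart, inside the coarser rule's margin of 2.0 kcal/mol. By the class's median, -24.1 kcal/mol plus 17.5 kcal/mol, the estimate for this step is -6.6 kcal/mol: a gap of 0.6 kcal/mol to the computed -7.2 kcal/mol, inside the class's margin of 1.0 kcal/mol; of the two the class's rule lands nearer.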